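The question asks how high the barrier of the step `C[C:6](=[CH2:9])[O:7][CH2:2][C:8]#[C:3]c1cccc(C#N)c1>>C[C:6]([CH2:9][C:3](c1cccc(C#N)c1)=[C:8]=[CH2:2])=[O:7]` is, and what that figure means.

In the reactant, C6 carries a methyl group, a double bond to the methylene end C9 and a single bond to O7. O7 is joined to the methylene carbon C2, and C2 is joined to the alkyne carbon C8. The far alkyne carbon C3 carries the aryl ring, whose cyano group sits in the meta position. C9-C3 forms and O7-C2 breaks. C6-O7 rises to a double bond, C2-C8 rises to a double bond, C3-C8 drops from a triple to a double bond and C9-C6 drops to a single bond. The reacting atoms form a ring of six atoms at the transition state. As drawn, from left to right, this step is a propargyl Claisen-type [3,3]-sigmatropic rearrangement to an allene.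

The forecaster reasoned that turning the enol ether unit into a carbonyl would be a strong gain. It reasoned that changing the internal alkyne into an allene would pay part of that gain back, and it expected a weaker conjugation of the aryl ring with the allene. The forecaster judged that the meta cyano group would be too remote to matter. The step should therefore run clearly downhill. For the barrier, the forecaster mistakenly assumed no charge-stabilizing substituents at the terminal carbons, though the aryl ring on C3 can stabilize charge by conjugation. It reasoned that the linear alkyne would have to bend at C3 to reach C9, and that this bending would add to the barrier.

Unless something else is named, an energy here is an electronic energy at ωB97M-V/def2-TZVP on geometries from B3LYP-D3(BJ)/def2-SVP in the gas phase and a barrier is counted from the reactant at its lowest located minimum. The calculation arrives at a barrier of 32.6 kcal/mol at ωB97M-V/def2-TZVP//B3LYP-D3(BJ)/def2-SVP in the gas phase, in electronic energy, above the reactant at its lowest located minimum. As to this climb, the blind forecast of 31.0 kcal/mol for the barrier in electronic energy above the reactant at its lowest located minimum at ωB97M-V/def2-TZVP//B3LYP-D3(BJ)/def2-SVP in the gas phase proved 1.6 kcal/mol too low, which counts as a hit.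

Zero-point energy is the next term, and it yields a barrier of 30.8 kcal/mol at ωB97M-V/def2-TZVP//B3LYP-D3(BJ)/def2-SVP in the gas phase, in electronic energy with zero-point energy, above the reactant at its lowest located minimum. Enthalpy brings a barrier of 30.5 kcal/mol at ωB97M-V/def2-TZVP//B3LYP-D3(BJ)/def2-SVP in the gas phase, in enthalpy, above the reactant at its lowest located minimum. Free energy comes to a barrier of 31.7 kcal/mol at ωB97M-V/def2-TZVP//B3LYP-D3(BJ)/def2-SVP in the gas phase, in free energy (harmonic, 1 atm), above the reactant at its lowest located minimum. The Grimme treatment of the low modes gives a barrier of 31.3 kcal/mol at ωB97M-V/def2-TZVP//B3LYP-D3(BJ)/def2-SVP in the gas phase, in free energy (low modes after Grimme, 1 atm), above the reactant at its lowest located minimum.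

The standard state of a free energy for dissolved species is the fixed reference concentration at which each species is counted. The molar standard state brings a barrier of 31.7 kcal/mol at ωB97M-V/def2-TZVP//B3LYP-D3(BJ)/def2-SVP in the gas phase, in free energy (harmonic, 1 M), above the reactant at its lowest located minimum. With the Grimme treatment, the same standard state yields a barrier of 31.3 kcal/mol at ωB97M-V/def2-TZVP//B3LYP-D3(BJ)/def2-SVP in the gas phase, in free energy (low modes after Grimme, 1 M), above the reactant at its lowest located minimum.

The step ends with a reaction energy of -23.9 kcal/mol at ωB97M-V/def2-TZVP//B3LYP-D3(BJ)/def2-SVP in the gas phase, in electronic energy, between the reactant and the product, each at its lowest located minimum. The blind forecast of -16.0 kcal/mol for the reaction energy in electronic energy between the reactant and the product, each at its lowest located minimum at ωB97M-V/def2-TZVP//B3LYP-D3(BJ)/def2-SVP in the gas phase proved 7.9 kcal/mol too high. The path closes on a reaction energy of -24.2 kcal/mol at ωB97M-V/def2-TZVP//B3LYP-D3(BJ)/def2-SVP in the gas phase, in electronic energy, between the minima at the two ends of the path. The step also shows a reaction energy of -25.2 kcal/mol at B3LYP-D3(BJ)/def2-SVP in the gas phase, in electronic energy, between the minima at the two ends of the path.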